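What sits on the reacting atoms, before any energy is asked for? The drawing says it: `O=[C:1]=[C:4](F)F.C[Si](C)(C)CC[C:6]#[CH:8]>>C[Si](C)(C)CC[C:6]1=[CH:8][C:1](=O)[C:4]1(F)F`. C4 carries two fluorine atoms and is double-bonded to C1, and C1 carries the oxygen. C6 is the inner alkyne carbon, and it bears a chain of two methylene groups that ends at the trimethylsilyl group; C8 is the terminal alkyne carbon and keeps its hydrogen. The new bonds are C4-C6 and C1-C8. C4-C1 drops to a single bond, and C8-C6 goes from triple to double as drawn. The product holds a four-membered ring. The step drawn here, read from left to right, is a [2+2] cycloaddition of a ketene with an alkyne to a cyclobutenone.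

How high is the barrier of this step? A sceptic asks what that question even means: which kind of energy, and counted from where? Any answer needs those terms fixed. Here, what follows is electronic energy at ωB97M-V/def2-TZVP on geometries from B3LYP-D3(BJ)/def2-SVP in the gas phase, with each barrier counted from the separated molecules, wherever nothing else is named. On that footing the saddle point carries a 4.8 kcal/mol barrier in electronic energy above the separated molecules at ωB97M-V/def2-TZVP//B3LYP-D3(BJ)/def2-SVP in the gas phase.

Is a bare electronic energy all that has to be known? Zero-point energy is the vibrational energy that every molecule retains in its lowest vibrational state. With that term included, the step shows a 5.2 kcal/mol barrier in electronic energy with zero-point energy above the separated molecules at ωB97M-V/def2-TZVP//B3LYP-D3(BJ)/def2-SVP in the gas phase. What about the thermal terms? The step has a 4.9 kcal/mol barrier in enthalpy above the separated molecules at ωB97M-V/def2-TZVP//B3LYP-D3(BJ)/def2-SVP in the gas phase. Free energy is the next kind to ask about, and it brings a 16.3 kcal/mol barrier in free energy (harmonic, 1 atm) above the separated molecules at ωB97M-V/def2-TZVP//B3LYP-D3(BJ)/def2-SVP in the gas phase. Does the treatment of the low vibrational modes matter? The calculation places a 17.9 kcal/mol barrier in free energy (low modes after Grimme, 1 atm) above the separated molecules at ωB97M-V/def2-TZVP//B3LYP-D3(BJ)/def2-SVP in the gas phase. And what of the standard state? A change of it brings a 14.4 kcal/mol barrier in free energy (harmonic, 1 M) above the separated molecules at ωB97M-V/def2-TZVP//B3LYP-D3(BJ)/def2-SVP in the gas phase. Beside that stands a 16.0 kcal/mol barrier in free energy (low modes after Grimme, 1 M) above the separated molecules at ωB97M-V/def2-TZVP//B3LYP-D3(BJ)/def2-SVP in the gas phase.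

So far every count has begun at the separated molecules. What if it starts from the complex that the two partners form? That zero gives an 8.5 kcal/mol barrier in electronic energy above the complex of the two partners at ωB97M-V/def2-TZVP//B3LYP-D3(BJ)/def2-SVP in the gas phase. For free energy, the step has an 11.1 kcal/mol barrier in free energy (harmonic, 1 M) above the complex of the two partners at ωB97M-V/def2-TZVP//B3LYP-D3(BJ)/def2-SVP in the gas phase. How far apart do the two zeros lie? Counted from the complex of the two partners the barrier in electronic energy at B3LYP-D3(BJ)/def2-SVP in the gas phase is 5.8 kcal/mol higher than counted from the separated molecules. One caution: in a basis of this size each partner borrows the other's basis functions once the two are close, which lowers the complex and the transition state by a few kcal/mol against the separated molecules (basis-set superposition).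

Where does the step lead? The path shows a reaction energy of -69.6 kcal/mol in electronic energy between the minima at the two ends of the path at B3LYP-D3(BJ)/def2-SVP in the gas phase. The step has a reaction energy of -70.8 kcal/mol in electronic energy between the minima at the two ends of the path at ωB97M-V/def2-TZVP//B3LYP-D3(BJ)/def2-SVP in the gas phase.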